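An ethyl group on an oxygen and an amino group on a nitrogen stand at the two ends of the reacting unit, and a second amino group sits on the carbon between them: `C[CH2:8][O:5]/[C:3](N)=[N:2]/N>>C[CH2:8][N:2](N)[C:3](N)=[O:5]`. This step is classed by the bonds that change in it: a carbon-nitrogen bond forms, a carbon-oxygen bond breaks, a carbon-oxygen single bond becomes a double bond and a carbon-nitrogen double bond becomes a single bond; the other members are steps that start from one molecule, taken from two public data sets and computed anew, that share this pattern. In the steps of one class the same bonds change and the same ones share an atom; the members have at most 9 non-hydrogen atoms. The reactant `C[CH2:8][O:5]/[C:3](N)=[N:2]/N` is an open chain with no ring and no formal charge, built around the central carbon C3. C3 carries three substituents: the ethoxy oxygen O5, an amino group, and N2 through a double bond. N2 has no hydrogen; besides C3, its one neighbour is the nitrogen of a further amino group. O5 links C3 to the methylene carbon C8, which carries two hydrogens and the methyl group of the ethyl chain. The ethyl group passes from O5 to N2: C8-O5 breaks and C8-N2 forms. At the saddle point the reacting atoms form a ring of four atoms. In the same step C3-O5 rises to a double bond and C3-N2 drops to a single bond. The product `C[CH2:8][N:2](N)[C:3](N)=[O:5]` has a new carbonyl group at C3, and N2 now bears three groups through single bonds: the ethyl group, the amino group and the carbonyl carbon C3. Geometries from B3LYP-D3(BJ)/def2-SVP; on them electronic energies in the gas phase, barriers from the minimum at the reactant end of the path. 57.2 kcal/mol at M06-2X/def2-TZVP, 53.3 kcal/mol at ωB97M-V/def2-TZVP: this step's barrier moves by -3.9 kcal/mol between the two. That move has a median of -2.9 kcal/mol in its class (50 steps computed alike) and runs from -4.6 kcal/mol to -2.2 kcal/mol in eight of ten: this step lies inside that span. What carries over to a next step computed alike is the barrier at M06-2X/def2-TZVP plus the class's median, with an allowance of 1.7 kcal/mol, as an estimate of the barrier at ωB97M-V/def2-TZVP: in the class itself that held for eight of ten or more of the steps. Taken as it is, this step's barrier at M06-2X/def2-TZVP misses the one at ωB97M-V/def2-TZVP by 3.9 kcal/mol; once the median is added the distance is 1.0 kcal/mol (the sum: 54.3 kcal/mol): within the allowance. This step is one of the 50 steps counted.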